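Reaction as drawn: `FC(F)(F)c1cccc(S[C:5]([O:8][CH2:2][CH:7]=[CH2:1])=[S:4])c1>>FC(F)(F)c1cccc(S[C:5](=[O:8])[S:4][CH2:1][CH:7]=[CH2:2])c1`. Neighbours of the reacting atoms come up front. C5 is a thiocarbonyl carbon with three partners: S4 on a double bond, O8 on a single bond, and an unlabelled sulfur that ties it to a benzene ring. That ring carries a trifluoromethyl group meta to the sulfur. O8 holds the allyl chain, which runs from C2, a methylene, through C7, bearing one hydrogen, to C1, a terminal methylene double-bonded to C7. The chain has no other group on it. The reactant, then, is a thiocarbonyl compound with an allyl group on oxygen and an aryl group on sulfur. The reacting atoms S4, C5, O8, C2, C7 and C1 make a ring of six atoms. Across that ring S4-C1 forms, joining the thiocarbonyl sulfur to the terminal carbon of the chain, and O8-C2 breaks in the same step. C5-O8 rises to a double bond, and in the product C5 bears a carbonyl oxygen between two sulfurs. S4-C5 drops to a single bond, and S4 now bears the chain through C1. Along the chain, C2-C7 rises to a double bond and C7-C1 drops to a single bond, and C2 is the new terminal methylene.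

A card (a summary in numbers, counted over reactions of one class) of this reaction's class rests on 33 reactions that we have computed ourselves; each is, as drawn, a [3,3] rearrangement of an O-allylic thiono compound to the S-allylic thiolo compound, drawn as one step; they all start from an O-allyl xanthate whose allyl part bears no group; where a reaction has more than one path, the card counts the one that passes through a boat-shaped saddle point. All energies here are electronic, at ωB97M-V/def2-TZVP//B3LYP-D3(BJ)/def2-SVP in the gas phase, and a barrier is measured from the minimum at the reactant end of the path. 30.0 kcal/mol is the card's median barrier, and 27.8 kcal/mol to 31.2 kcal/mol holds eight of ten of its barriers. The card checks itself: one member is left out and estimated by the median of the rest, and so each in turn; the mean miss is 1.2 kcal/mol, and for 85% of the members the estimate comes within two kcal/mol. For this reaction the estimate, the median of the other members, is 30.0 kcal/mol. This reaction's own calculation finds a barrier of 28.3 kcal/mol. Among the card's barriers this one lies inside the span that holds eight of ten. By 1.7 kcal/mol the estimate is too high: a miss larger than the card's mean error, 1.2 kcal/mol. At the saddle point, S4-C1: between 2.58 Å and 2.69 Å in eight of ten of the card's reactions, 2.60 Å by the card's estimate, 2.66 Å in the calculation; O8-C2: between 1.90 Å and 1.93 Å in eight of ten of the card's reactions, 1.91 Å by the card's estimate, 1.90 Å in the calculation.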